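Let us put the step on the board: `CCCc1cc[n:2][c:9]([N:7]=[N+:6]=[N-:4])c1>>CCCc1cc[n:2]2[c:9](c1)[n:7][n:6][n:4]2`.

The forecaster thought that the ring nitrogen N2 would attack the end of the azide at N4 and that the chain would bend as the new bond formed. Let us read the drawing with care before going on. The azide chain runs N7, N6, N4 and hangs on C9, and C9 is bonded to N2. The product as drawn has a five-membered ring fused to the six-membered ring that carries the propyl group. N2-N4 is the one bond that forms, and no bond breaks. As drawn, from left to right, this step is an azide-tetrazole ring closure.

What should this cost? The forecaster reasoned that the ring would already hold the azide close to N2. It reasoned that the main expense should lie in bending the azide away from a straight line and in delocalizing the lone pair of N2 into the new ring. The forecaster thought the propyl group would raise the nucleophilicity of N2 slightly and that this would trim the barrier by a small margin. The forecaster guessed a figure for the barrier from these costs.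

What about the geometry at the saddle point? The forecaster pictured N2-N4 there as a long bond. It should be shorter than the nonbonded separation in the reactant and should stay longer than the finished single bond of the product. The forecaster guessed a length on those grounds.

And the look of the transition state? The forecaster assumed that the azide would be partly bent there and that the new bond would be partly made. It expected only a limited release of energy for this ring. The forecaster concluded that the transition state should be central rather than clearly early.

Now we turn to the calculation, and we take our time over it. How does the path look? The path runs in one stage, and the calculation locates a saddle point with a single imaginary frequency of 271i cm-1.

Before any energy goes on the board, we fix the convention: unless something else is named, an energy here is an electronic energy at ωB97M-V/def2-TZVP on geometries from B3LYP-D3(BJ)/def2-SVP in the gas phase, and a barrier is counted from the minimum at the reactant end of the path.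

How high is the climb? The calculation gives a barrier in electronic energy above the minimum at the reactant end of the path at ωB97M-V/def2-TZVP//B3LYP-D3(BJ)/def2-SVP in the gas phase that comes to 19.9 kcal/mol. The blind forecast of 22.0 kcal/mol for the barrier in electronic energy above the minimum at the reactant end of the path at ωB97M-V/def2-TZVP//B3LYP-D3(BJ)/def2-SVP in the gas phase was 2.1 kcal/mol too high.

And the step as a whole? Here we write down a reaction energy in electronic energy between the minima at the two ends of the path at ωB97M-V/def2-TZVP//B3LYP-D3(BJ)/def2-SVP in the gas phase that comes to -4.7 kcal/mol.

Now the new bond itself. The optimised structures have N2-N4 measuring 1.35 Å at the product end of the path and N2-N4 measuring 1.99 Å at the transition state. The forecast of 1.95 Å for N2-N4 was 0.04 Å too short, which counts as a hit.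

We also want to see how the electrons are shared out along the way. By bond order is meant the Wiberg bond order in the IAO basis, by charge the IAO charge, at B3LYP-D3(BJ)/def2-SVP. For the ring nitrogen we set N2 with a charge of -0.32 e at the reactant end of the path beside N2 with a charge of -0.19 e at the transition state. For the end of the azide we set N4 with a charge of -0.14 e at the reactant end of the path beside N4 with a charge of -0.07 e at the transition state.

The three bonds on our list carry an N2-N4 bond order of 0.44, a C9-N7 bond order of 1.18 and an N6-N4 bond order of 2.09. N2-N4 has made 36% of its change in bond order.

Where does that place the transition state along the path? The blind forecast that the transition state would be central does not hold: this is an early transition state.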